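What barrier does the step `CC(C)(C)[C:9]#[N+:7][N-:5]C.C[C:2]#[CH:8]>>CC(C)(C)[c:9]1[n:7][n:5](C)[c:2](C)[cH:8]1` meet, how long are its two forming bonds at the transition state, and what kind of transition state is it?

At first sight the forecaster thought that the chain from C9 through N7 to N5 would be an energetic and reactive unit. As drawn, from left to right, this step is a 1,3-dipolar cycloaddition of a nitrile imine to an alkyne. Here partner A is `C[N-:5][N+:7]#[C:9]C(C)(C)C`, which bears N5, N7 and C9, and partner B is `[CH:8]#[C:2]C`, which bears C2 and C8. As drawn, N7 carries the positive formal charge and N5 the negative one. C9 bears the tert-butyl group and N5 bears a methyl group. In partner B, C8 is the terminal alkyne carbon with its hydrogen and C2 carries the methyl group. Two bonds form, C9-C8 and N5-C2. The drawn product is a five-membered ring of C9, N7, N5, C2 and C8, and the tert-butyl group and both methyl groups stay on their atoms.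

The forecaster reasoned that closing this ring would release a great deal of energy. It concluded that the transition state should be early, with both forming bonds still long. The forecaster expected a low barrier. It reasoned that the contact between the methyl groups on N5 and C2 would add to that barrier. It reasoned as well that C2 would be the less reactive alkyne carbon toward the nitrogen end. For the lengths, the forecaster reasoned that C9 would be the better-matched end of the chain and that C8 would be the more accessible alkyne carbon. It expected C9-C8 to be the shorter of the two forming bonds. It expected N5-C2 to stay longer because that bond brings two methyl-bearing atoms together.

Now to the calculation. Unless something else is named, barriers are counted from the separated molecules and given in electronic energy, in the gas phase, at ωB97M-V/def2-TZVP//B3LYP-D3(BJ)/def2-SVP. The first thing to settle is the energy of the whole step. Between its two ends the calculation sets a -112.4 kcal/mol reaction energy between the separate, relaxed molecules of the two sides, in electronic energy at ωB97M-V/def2-TZVP//B3LYP-D3(BJ)/def2-SVP in the gas phase.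

How high is the climb to the transition state? The climb first comes out as a 4.3 kcal/mol barrier above the separated molecules, in electronic energy at B3LYP-D3(BJ)/def2-SVP in the gas phase. Split by partner, the 9.3 kcal/mol of electronic energy to distort partner A, the 5.3 kcal/mol of electronic energy to distort partner B and the electronic interaction energy of -10.3 kcal/mol between them add up to the barrier of 4.3 kcal/mol in electronic energy above the separated molecules at B3LYP-D3(BJ)/def2-SVP in the gas phase. Of the two partners, the electronic distortion energy of partner A at B3LYP-D3(BJ)/def2-SVP in the gas phase, 9.3 kcal/mol, is larger than that of partner B, 5.3 kcal/mol. For the height of the barrier the calculation then arrives at a 7.8 kcal/mol barrier above the separated molecules, in electronic energy at ωB97M-V/def2-TZVP//B3LYP-D3(BJ)/def2-SVP in the gas phase. The blind forecast of 13.5 kcal/mol for the barrier in electronic energy above the separated molecules at ωB97M-V/def2-TZVP//B3LYP-D3(BJ)/def2-SVP in the gas phase was 5.7 kcal/mol too high.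

How long are the forming bonds at that point? The optimised structure has a C9-C8 distance of 2.33 Å at the transition state. The forecast of 2.18 Å for C9-C8 was 0.15 Å too short, which counts as a hit. The other new bond comes in with an N5-C2 distance of 2.48 Å. The forecast of 2.45 Å for N5-C2 was 0.03 Å too short, which counts as a hit. For comparison, the finished ring has a C9-C8 distance of 1.42 Å at the product end of the path and an N5-C2 distance of 1.37 Å.

What does the bonding look like at the saddle point? By bond order is meant the Wiberg bond order in the IAO basis, by charge the IAO charge, at B3LYP-D3(BJ)/def2-SVP. The new bonds carry a bond order of 0.22 for C9-C8 at the transition state and a bond order of 0.17 for N5-C2. Inside the partners the reacting frame carries a bond order of 1.44 for N7-N5, a bond order of 2.09 for C9-N7 and a bond order of 2.65 for C8-C2.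

What happens to the charge? Partner A has given up 0.05 e of charge at the transition state, and partner B has taken up 0.05 e of charge at the transition state. On C9 the path carries a charge of -0.05 e on C9 at the reactant end of the path and then a charge of 0.02 e on C9 at the transition state. On N5 the path carries a charge of -0.29 e on N5 at the reactant end of the path and then a charge of -0.24 e on N5 at the transition state.

How much of each new bond has formed? C9-C8 stands at 17% of its change in bond order, and N5-C2 stands at 14% of its change in bond order. At the transition state, C9-C8 and N5-C2 are about equally far along. The two forming bonds have made 15% of their change in bond order on average at the transition state. As to the look of the transition state, the blind forecast that the transition state would be early holds: this is an early transition state.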